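The problem as it is set: the reaction is `C[O:5][C:2](C)(C)[C:8]1(C)O[O:6]1>>C[O:5][C@:8]1(C)O[O:6][C:2]1(C)C`. How high is the barrier of this step, and what is its reaction energy? The convention of the answer is this: barriers are counted from the reactant as the data set optimised it on its own; unless something else is named they are given in electronic energy, in the gas phase, at B3LYP-D3/TZVP. Bond orders and charges are ours, at B3LYP-D3(BJ)/def2-SVP on the geometries of the RGD1 data set; the energies are that set's own, at B3LYP-D3/TZVP; the set assigned the saddle point to this reaction with a trained classifier, and it reports no path followed from it at a DFT level. The data set lists this step in the opposite direction: the side told here as the reactant is the one that it lists as the product, and the barrier told here is counted from the data set's own energies of the saddle point and of that side.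

What has to be known to begin with is what the drawn structures fix. In the reactant `C[O:5][C:2](C)(C)[C:8]1(C)O[O:6]1`, C8 sits in a ring of three atoms with two oxygens, one of them O6, and it carries a methyl group. C8 is bonded to C2, which carries two methyl groups and the methoxy oxygen O5. In the product `C[O:5][C@:8]1(C)O[O:6][C:2]1(C)C`, O5 stands on C8 and O6 stands on C2, and the ring holds four atoms: C8, C2 and the two oxygens. So four bonds change. C8-O6 breaks and C2-O5 breaks. C8-O5 forms and C2-O6 forms. The two oxygens exchange places on the two neighbouring carbons, and the reacting atoms C8, O5, C2 and O6 form a ring of four atoms at the saddle point.

The next question is how the two new bonds stand at that saddle point. The forecaster reasoned that the small peroxide ring should open easily, while the methoxy group would have to leave a tertiary carbon. It expected the shift of O6 to be a little ahead of the methoxy shift. The forecaster concluded that the new bond from C2 to O6 should be the slightly shorter of the two forming bonds, with both expected at much the same distance.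

What does the geometry say? The calculation places C8-O6 at 2.06 Å and C2-O5 at 1.90 Å and C8-O5 at 1.64 Å and C2-O6 at 2.49 Å at the transition state. On the methoxy oxygen's new bond: the forecast of 2.05 Å for C8-O5 is 0.41 Å longer than the calculated value. On the ring oxygen's new bond: the forecast of 1.95 Å for C2-O6 is 0.54 Å shorter than the calculated value.

A length alone does not say how much of a bond is there, so a second yardstick is needed. Its definition comes with it: the bond orders are of Wiberg's kind, in the IAO basis and the charges are IAO charges, at B3LYP-D3(BJ)/def2-SVP on the data set's geometries. For the two forming bonds the calculation finds that the bond order of C2-O6 at the transition state, 0.15, is smaller than that of C8-O5, 0.62. For the two breaking bonds, the bond order of C2-O5 at the transition state, 0.42, is larger than that of C8-O6, 0.12. How far has each bond come between the reactant's picture and the product's? On the bonds of O6: C8-O6 stands at 89% of its change in bond order at the transition state, and C2-O6 stands at 14% of its change in bond order. On the bonds of O5: C2-O5 stands at 57% of its change in bond order, and C8-O5 stands at 63% of its change in bond order. O6 is then the atom to ask about, and the charges there are -0.53 e on O6 and 0.44 e on C8. Where does the saddle point stand as a whole? By the calculation, the four forming and breaking bonds have made 56% of their change in bond order on average, and this is a central transition state.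

Now the height. The forecaster argued that opening the three-membered ring should be the chief driving force. It thought that the lone pairs of the methoxy oxygen would make it a good bridging group. It also reasoned that an exchange of this kind should be costly in itself, and that the two helps should keep the cost in check.

The calculation gives a barrier of 61.4 kcal/mol in electronic energy at B3LYP-D3/TZVP in the gas phase (above the reactant as the data set optimised it on its own). On the barrier: the blind forecast of 33.0 kcal/mol for the barrier in electronic energy at B3LYP-D3/TZVP in the gas phase (above the reactant as the data set optimised it on its own) lies 28.4 kcal/mol under the calculated value.

What remains to be known is how the two sides compare in energy and what the way back costs. For the first the calculation gives a reaction energy of -0.4 kcal/mol in electronic energy at B3LYP-D3/TZVP in the gas phase (between the molecules of the two sides, each as the data set optimised it on its own). For the back reaction it gives a reverse barrier of 61.8 kcal/mol in electronic energy at B3LYP-D3/TZVP in the gas phase (above the product as the data set optimised it on its own).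

In short: a barrier of 61.4 kcal/mol in electronic energy at B3LYP-D3/TZVP in the gas phase (above the reactant as the data set optimised it on its own); a reaction energy of -0.4 kcal/mol in electronic energy at B3LYP-D3/TZVP in the gas phase (between the molecules of the two sides, each as the data set optimised it on its own).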